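`CC[B:9](CC)[CH2:8]/[CH:6]=[CH:7]/OC(F)(F)F>>CC[B:9](CC)[C@@H:7](OC(F)(F)F)[CH:6]=[CH2:8]`

`CC[B:9](CC)[CH2:8]/[CH:6]=[CH:7]/C(F)(F)F>>CC[B:9](CC)[C@@H:7](C(F)(F)F)[CH:6]=[CH2:8]`

One class holds both reactions shown: taken from left to right as drawn, either one is a 1,3-borotropic shift of an allylboron compound.

The trifluoromethoxy member and the trifluoromethyl member share the same boron unit: B9 carries two ethyl groups on both sides of the arrow. Both also share the same unbranched chain of three carbons, C8, C6 and C7. On the left-hand side of each reaction stands an allylboron compound, with B9 bonded to the methylene carbon C8 and a double bond between C6 and C7. On the right-hand side stands an isomer of it, with B9 bonded to C7 and a terminal vinyl group, C6 and C8, also attached to C7. For both members, the new bond is B9-C7, and B9-C8 is lost. C6-C7 drops to a single bond, and C8-C6 rises to a double bond. The one group that is changed stands on C7. The trifluoromethoxy member has a trifluoromethoxy group there, bonded through its oxygen, and the trifluoromethyl member has a trifluoromethyl group, bonded through its carbon. On the left-hand side, this group is on the alkene carbon at the end of the chain away from B9. On the right-hand side, it shares C7 with B9, so on both sides it stands directly on an atom whose bonds change.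

The same structures, those optimised at B3LYP-D3(BJ)/def2-SVP, are used at both levels; right-hand side less left-hand side, taken between the reactant and the product, each at its lowest located minimum: that is either member's reaction energy; what is compared throughout is the electronic reaction energy in the gas phase; a difference of 1.0 kcal/mol or less is too close to call; above that, the lower reaction energy is the more negative or less positive one.

The reaction energies at B3LYP-D3(BJ)/def2-SVP are 0.5 kcal/mol (the trifluoromethoxy member) and -0.7 kcal/mol (the trifluoromethyl member); the two differ by 1.2 kcal/mol, with the trifluoromethyl member the lower.

Taken at ωB97M-V/def2-TZVP, the reaction energy is 0.1 kcal/mol in the trifluoromethoxy member's case and 0.3 kcal/mol in the trifluoromethyl member's: a difference of 0.2 kcal/mol, too close to call.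

The difference, the trifluoromethyl member's reaction energy less the trifluoromethoxy member's, is what a formal exchange would cost or give: the trifluoromethyl member's reaction forwards together with the trifluoromethoxy member's backwards.

The step from B3LYP-D3(BJ)/def2-SVP to ωB97M-V/def2-TZVP changes the reaction energy of the trifluoromethoxy member by -0.4 kcal/mol and that of the trifluoromethyl member by +1.0 kcal/mol; the difference between the two changes by 1.4 kcal/mol, from -1.2 kcal/mol to +0.2 kcal/mol.

For this class the count runs over 130 pairs, which draw on 95 reactions: 1.4 kcal/mol is the median size of a difference's change, 0.8 kcal/mol that of a reaction energy's shift; in eight pairs out of ten the change is 2.2 kcal/mol or less; a lower member is named at B3LYP-D3(BJ)/def2-SVP in 105 pairs; at ωB97M-V/def2-TZVP that member stays lower in 97, gives way in none, and the call is too close in 8; this pair is one of the pairs counted for the class.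

For a pair of the class that was not counted, take the difference as it stands at B3LYP-D3(BJ)/def2-SVP and use that value at ωB97M-V/def2-TZVP: eight pairs out of ten stay within 2.2 kcal/mol; in 97 of the 105 ranked pairs the lower member stays the same; in this class one reaction energy alone shifts no more than a difference changes: 0.8 kcal/mol against 1.4 kcal/mol in the median; whether either level is right in itself, these counts do not say.

This pair's own difference changes by 1.4 kcal/mol between the two settings, within the rule's 2.2 kcal/mol; the ranking that can be given at B3LYP-D3(BJ)/def2-SVP, with the trifluoromethyl member lower, is too close to call at ωB97M-V/def2-TZVP.

How often such an estimate holds was counted on some computed cases of the class; for further cases it may hold less often.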